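I start with what the forecaster could see. It had the two structures and the bonds that change. It had no energy, no distance and no bond order from any calculation. Here is the step: `CC(=O)[N:9]=[S@:1](CC#N)[CH2:6][C:7](C)=[CH2:8]>>CC(=O)[N:9]([CH2:8][C:7](C)=[CH2:6])[S:1]CC#N`. The step drawn here, read from left to right, is a [2,3] rearrangement of an allyl sulfilimine to an N-allyl sulfenamide.

I read the left side. S1 carries a cyanomethyl group and a double bond to N9. N9 carries the acetyl group. S1 also holds C6, a methylene. C6 is joined to C7, C7 bears a methyl group, and C7 is doubly bonded to the terminal methylene C8. Now the right side. N9 holds C8 and keeps both S1 and the acetyl group. S1 keeps the cyanomethyl group. The sulfur-nitrogen link is drawn double on the left and single on the right. C8-N9 is the new bond. C6-S1 is lost. C7-C6 rises to a double bond, and C8-C7 drops to a single bond. That settles the drawing.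

Next comes what the forecaster reasoned from these structures. The forecaster reasoned that sulfur would give up its polarized double bond to nitrogen, and it expected that relief to make the step strongly exothermic. It thought the acetyl group would lower the nucleophilicity of N9 somewhat. It also reasoned that the same group would stabilize charge build-up at the loosening sulfur-nitrogen bond. The forecaster judged that the cyanomethyl group would make sulfur a better leaving center and would loosen C6-S1. From these effects the forecaster guessed a figure for the barrier. The forecaster concluded that a clearly downhill step should have an early transition state. It pictured C6-S1 as stretched and C8-N9 as still long, and it guessed a length for each.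

Now I turn to the calculation. Its saddle point has a single imaginary frequency of 220i cm-1. I take the breaking bond next. Along the path I find a C6-S1 distance of 1.89 Å at the reactant end of the path, then a C6-S1 distance of 2.50 Å at the transition state. The forecast of 2.35 Å for C6-S1 turned out 0.15 Å too short, which counts as a hit. Now the forming bond. Here I read a C8-N9 distance of 2.39 Å, then a C8-N9 distance of 1.47 Å at the product end of the path. The blind forecast of 2.25 Å for C8-N9 at the transition state turned out 0.14 Å too short, which counts as a hit. What does the imaginary mode do with these two bonds? Of the stretching of the two forming and breaking bonds in the imaginary mode, C8-N9 makes up 65%.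

Distances are one measure. I want a second one, for how far each bond has come. Bond orders are Wiberg bond orders in the IAO basis and charges are IAO charges, at B3LYP-D3(BJ)/def2-SVP. The forming and breaking bonds show C8-N9 with a bond order of 0.22 at the transition state and C6-S1 with a bond order of 0.34. Along the carbon chain I find C7-C6 with a bond order of 1.41 and C8-C7 with a bond order of 1.51. C8-N9 has covered 22% of the way to its product bond order. C6-S1 has covered 59% of the way to its product bond order. The two forming and breaking bonds have made 41% of their change in bond order on average. Where on the path does that place the saddle point? The blind forecast that the transition state would be early does not hold: the transition state is central. The calculation also yields a synchronicity of 0.55 at the transition state. At the transition state, C6-S1 is further along than C8-N9. Along the path C8-N9 lags behind C6-S1. Along the path the bonds change in one stage.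

Where does the charge go? At sulfur I pair S1 with a charge of 0.84 e at the reactant end of the path with S1 with a charge of 0.54 e at the transition state. At nitrogen I pair N9 with a charge of -0.66 e at the reactant end of the path with N9 with a charge of -0.54 e at the transition state. The carbon ends give C6 with a charge of -0.35 e at the reactant end of the path beside C6 with a charge of -0.25 e at the transition state. The other end gives C8 with a charge of -0.29 e at the reactant end of the path beside C8 with a charge of -0.21 e at the transition state.

Last comes the energy. Unless something else is named, an energy here is an electronic energy at PBE0-D3(BJ)/def2-TZVP on geometries from B3LYP-D3(BJ)/def2-SVP in the gas phase and a barrier is counted from the minimum at the reactant end of the path. The step carries a -20.8 kcal/mol reaction energy at PBE0-D3(BJ)/def2-TZVP//B3LYP-D3(BJ)/def2-SVP in the gas phase, in electronic energy, between the minima at the two ends of the path. Now the climb. I begin with a barrier of 11.8 kcal/mol at B3LYP-D3(BJ)/def2-SVP in the gas phase, in electronic energy, above the minimum at the reactant end of the path. Now I change the surroundings. At B3LYP-D3(BJ)/def2-SVP, in electronic energy, a conductor-like polarizable continuum model of acetonitrile in place of the gas phase raises the barrier, counted from the reactant at its lowest located minimum, by 1.8 kcal/mol. At B3LYP-D3(BJ)/def2-SVP, in electronic energy, the SMD (solvation model based on density) continuum model of acetonitrile in place of the gas phase raises the barrier, counted from the reactant at its lowest located minimum, by 1.1 kcal/mol. At B3LYP-D3(BJ)/def2-SVP, in electronic energy, the SMD (solvation model based on density) continuum model of toluene in place of the gas phase moves the barrier, counted from the reactant at its lowest located minimum, by 0.0 kcal/mol: the two values count as about the same. I go on to a barrier of 12.5 kcal/mol at B3LYP-D3(BJ)/6-31G(d)//B3LYP-D3(BJ)/def2-SVP in the gas phase, in electronic energy, above the minimum at the reactant end of the path. Then comes a barrier of 18.9 kcal/mol at M06-2X/6-31G(d)//B3LYP-D3(BJ)/def2-SVP in the gas phase, in electronic energy, above the minimum at the reactant end of the path. After that stands a barrier of 23.4 kcal/mol at ωB97M-V/def2-TZVP//B3LYP-D3(BJ)/def2-SVP in the gas phase, in electronic energy, above the minimum at the reactant end of the path. My final entry is a barrier of 19.9 kcal/mol at PBE0-D3(BJ)/def2-TZVP//B3LYP-D3(BJ)/def2-SVP in the gas phase, in electronic energy, above the minimum at the reactant end of the path. The blind forecast of 19.0 kcal/mol for the barrier in electronic energy above the minimum at the reactant end of the path at PBE0-D3(BJ)/def2-TZVP//B3LYP-D3(BJ)/def2-SVP in the gas phase turned out 0.9 kcal/mol too low, which counts as a hit.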